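What happens to the bonds in this step, and how far does its barrier depend on the kind of calculation?

Read the groups off the drawing, `C/[C:7](=[CH:8]/[C:9](CC#N)=[O:4])[O:1][SiH:3](C)C>>C[C:7](/[CH:8]=[C:9](/CC#N)[O:4][SiH:3](C)C)=[O:1]`: a methyl group sits on C7, a cyanomethyl group sits on C9, and a silicon atom, Si3, sits on O1. As drawn, from left to right, this step is a 1,5-shift of a silyl group between the two oxygens of a silyl enol ether of a 1,3-dicarbonyl compound.

In the reactant the reacting atoms form the chain O1, C7, C8, C9, O4, with Si3 attached at the O1 end. O1 bridges C7 and Si3. C7 carries O1 and the methyl group, and a double bond joins it to C8, which bears one hydrogen. A single bond ties C8 to C9. C9 is a carbonyl carbon: it holds O4 by a double bond and bears the cyanomethyl group, whose methylene stands between C9 and the cyano group. Si3 bears one hydrogen and two methyl groups, and none of these three substituents is among the bonds that change.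

Two bonds to silicon change: O4-Si3 forms and O1-Si3 breaks. Four bonds of the chain change their order. C9-C8 rises to a double bond, C7-O1 rises to a double bond, O4-C9 drops to a single bond, and C8-C7 drops to a single bond.

New in the product, `C[C:7](=[O:1])/[CH:8]=[C:9](/CC#N)[O:4][SiH:3](C)C`, is a ketone at C7, which now bears O1, the methyl group and C8. Also new is the silyl ether link at O4, which joins C9 to Si3. C9 now bears O4, C8 and the cyanomethyl group.

Gas phase, electronic energies, barriers from the reactant at its lowest located minimum; the geometries come from B3LYP-D3(BJ)/def2-SVP. From B3LYP/def2-SVP to B3LYP-D3(BJ)/def2-SVP this step's barrier goes from 6.7 kcal/mol to 8.9 kcal/mol: by +2.2 kcal/mol. Among the 96 steps of its class computed alike the median move is -0.3 kcal/mol; between -0.8 kcal/mol and +0.4 kcal/mol lie eight of ten: this step lies over the upper end of that span. The class's median move, -0.3 kcal/mol, is small: what counts on a next step of this class computed alike is the allowance: the barrier at B3LYP/def2-SVP with the median added came within 0.7 kcal/mol of the barrier at B3LYP-D3(BJ)/def2-SVP in eight of ten or more of these steps. On this step itself 6.7 kcal/mol with the median added gives 6.4 kcal/mol, 2.5 kcal/mol from the 8.9 kcal/mol at B3LYP-D3(BJ)/def2-SVP: outside that allowance; without the median added the miss is 2.2 kcal/mol; this step is one of the 96 steps counted.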